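`C=[C:6](C)[O:9]O.C[C:2](=O)[NH2:7]`

Two bonds have to form, N7-C6 and C2-O9, and two have to break, C6-O9 and C2-N7. What do the drawn structures offer for this? In `C=[C:6](C)[O:9]O`, C6 carries a methyl group, a methylene end joined by a double bond, and O9, which bears a further oxygen with its hydrogen. In `C[C:2]([NH2:7])=O`, C2 carries a methyl group, a carbonyl oxygen and N7. The exchange moves O9 with its attached oxygen onto C2 and moves N7 onto C6, which gives `CC(=O)OO` and `C=C(C)N`. The methyl groups, the carbonyl oxygen and the methylene end stay where they are.

At the saddle point the reacting atoms C2, N7, C6 and O9 form a ring of four atoms. What does that structure rest on? The saddle point and the minima on both sides were optimised at B3LYP-D3(BJ)/def2-SVP, and every other level here is a single point on those geometries.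

For this saddle point, then, a barrier has to come with its level. What has to be known? How far does the number shift between levels, how high is the barrier at each one, and what is the reaction energy at each? The terms come before the numbers. Unless something else is named, an energy here is an electronic energy at B3LYP-D3(BJ)/def2-SVP in the gas phase, and a barrier is counted from the separated molecules.

What does the dispersion term do at this saddle point? At B3LYP-D3(BJ)/def2-SVP, in electronic energy, the D3(BJ) dispersion term lowers the barrier, counted from the separated molecules, by 7.4 kcal/mol. And what of the single point at ωB97M-V/def2-TZVP? Going from B3LYP-D3(BJ)/def2-SVP to ωB97M-V/def2-TZVP//B3LYP-D3(BJ)/def2-SVP, in electronic energy in the gas phase, raises the barrier, counted from the separated molecules, by 6.7 kcal/mol.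

A shift leaves the height itself open. So how high is the barrier at each level? On the geometries optimised at B3LYP-D3(BJ)/def2-SVP, the saddle point's and those of the minima on both sides, the barrier in electronic energy above the separated molecules in the gas phase comes to 58.5 kcal/mol at B3LYP-D3(BJ)/def2-SVP, 65.9 kcal/mol at B3LYP/def2-SVP and 65.3 kcal/mol at ωB97M-V/def2-TZVP.

One question remains: how do the two sides of the exchange stand against each other at each level? For the level of the geometry, the calculation arrives at a reaction energy in electronic energy between the separate, relaxed molecules of the two sides at B3LYP-D3(BJ)/def2-SVP in the gas phase that comes to -2.6 kcal/mol. Next comes a reaction energy in electronic energy between the separate, relaxed molecules of the two sides at B3LYP/def2-SVP//B3LYP-D3(BJ)/def2-SVP in the gas phase that comes to -2.4 kcal/mol. The remaining single point yields a reaction energy in electronic energy between the separate, relaxed molecules of the two sides at ωB97M-V/def2-TZVP//B3LYP-D3(BJ)/def2-SVP in the gas phase that comes to -2.9 kcal/mol.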